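`[F:9][c:8]1[c:2]([cH:5]cc(F)c1)-[c:3]1[c:11]2[n:6]c(ccc2[nH:4][c:7]1-[c:1]1ccnc[cH:10]1)C#N`

The molecule is built on a five-membered ring holding N4, fused at C11 to a six-membered ring that holds N6 and bears a cyano group. C7 of the five-membered ring carries a pyridine ring through C7-C1, and C3 carries a difluorophenyl ring through C3-C2. The structure is `[F:9][c:8]1[c:2]([cH:5]cc(F)c1)-[c:3]1[c:11]2[n:6]c(ccc2[nH:4][c:7]1-[c:1]1ccnc[cH:10]1)C#N`. The moving part is C3-C2, with the difluorophenyl ring turning on it. No bond forms or breaks: this is the passage of two joined aromatic rings through one plane. Of the four atoms beside the axis, C7 bears an aryl ring, C11 belongs to a fused ring, C8 bears a fluorine and C5 bears a hydrogen. In the flat form C7 lines up with C5, and C11 with C8. The neural network potential OrbMol v2 produced both energies and geometries.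

The forecaster, shown only the drawing and the motion, first noted how unlike the neighbours of C3 were: C7 carried the pyridine ring through C1, a bulky contact, while C11 was a ring-fusion carbon with no hydrogen, beside N6 with only a lone pair. In the flat form, H5 pointed to the C7 side and F9 to the C11 side, which seemed the kinder arrangement for bulk, since the hydrogen met the pyridine ring and the fluorine avoided it. Even so, H5 pressed against C1 and the pyridine ring, and F9 faced the lone pair of N6, adding repulsion between electron-rich sites. Against this, the forecaster weighed the splayed outer bonds of the five-membered ring, the freedom of the pyridine ring to turn so that H5 slid over its face, and the conjugation regained in the flat form. The forecast was a moderate barrier, above that of a simple ortho-fluoro biaryl but far from locked. At the start, the ring was expected to sit well twisted, balancing crowding from the pyridine ring and the fluorine against residual conjugation.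

The calculation gives the following account. Numbers mean gas-phase electronic energy, counted from the starting form. The rotation crosses a 12.0 kcal/mol barrier. The path was traced from a single initial conformer. For the barrier the guess came to 8.0 kcal/mol, 4.0 kcal/mol too low. The end lies at 0.0 kcal/mol against the start, which counts as level. The potential imitates ωB97M-V with def2-TZVPD. The twist of one ring against the other reads 0° at the saddle, against about 55° in the first minimum and about 60° in the second minimum. For the twist at the start the guess came to 53°, about 2° too narrow. The torsion angle C7-C3-C2-C8 measures 180° at the saddle. At the saddle point, where C7 meets C5, C1···H5 is down to 2.22 Å. Where C11 passes C8, the nearest approach is N6···F9 at 2.56 Å. C3-C2 reads 1.49 Å in the transition structure, against 1.47 Å in the first minimum and 1.47 Å in the second minimum. In the first minimum the angle C3-C2-C8 is 121°, at the saddle point 126°, in the second minimum 121°. A turn about C7-C1 comes with the motion. A second flat form, C7 beside C8, was left out.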